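`O=[c:1]1[o:4][n:7][c:6](-[c:3]2ccccc2Cc2ccccc2)[o:9]1>>O=[C:1]=[O:4].c1ccc(Cc2cccc[c:3]2[N:7]=[C:6]=[O:9])cc1`

`COCc1cccc[c:3]1-[c:6]1[n:7][o:4][c:1](=O)[o:9]1>>COCc1cccc[c:3]1[N:7]=[C:6]=[O:9].O=[C:1]=[O:4]`

Each of the two reactions drawn here, read from left to right, is a loss of carbon dioxide from a dioxazolone to an isocyanate (the Lossen type).

Same in both: a five-membered ring of C1, O4, N7, C6 and O9, with an exocyclic carbonyl oxygen on C1 and a benzene ring attached to C6 through its carbon C3. The labels mean the same atoms in both drawings, so one account of the bonds does for the benzyl member and the methoxymethyl member.

Bond changes: C3-N7 forms, while C3-C6, N7-O4 and C1-O9 break. The benzene ring therefore moves its attachment from C6 to N7, and the five-membered ring opens. C6-O9 rises to a double bond. O4-C1 rises to a double bond as well.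

Products: C1, O4 and the exocyclic oxygen leave as carbon dioxide. N7, C6 and O9 stay behind as an isocyanate group, held to the benzene ring at C3 through N7.

The one change sits on the benzene ring, on the carbon next to C3: a benzyl group in the benzyl member, a methoxymethyl group in the methoxymethyl member. Each group is attached through a methylene carbon. Past that carbon comes a phenyl ring in the benzyl member and a methoxy oxygen in the methoxymethyl member. So the group stands one atom away from C3, a carbon that gains one bond and loses another, and none of its own atoms gains or loses a bond. Each isocyanate carries its group on that same ring carbon.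

Every barrier below is an electronic energy in the gas phase; for either member a barrier is the height above the reactant at its lowest located minimum; gaps of 1.0 kcal/mol or less are left uncalled; both levels use one set of geometries, optimised at B3LYP-D3(BJ)/def2-SVP.

The benzyl member's barrier stands at 46.8 kcal/mol and the methoxymethyl member's at 49.6 kcal/mol at M06-2X/def2-TZVP: the two lie 2.8 kcal/mol apart, and the benzyl member has the lower barrier.

At ωB97M-V/def2-TZVP, the benzyl member has a barrier of 42.7 kcal/mol and the methoxymethyl member one of 44.4 kcal/mol; between the two lies a gap of 1.7 kcal/mol, the benzyl member being the lower.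

Between M06-2X/def2-TZVP and ωB97M-V/def2-TZVP the two barriers move by -4.1 kcal/mol (the benzyl member) and -5.2 kcal/mol (the methoxymethyl member); the gap, the methoxymethyl member's barrier less the benzyl member's, goes from +2.8 kcal/mol to +1.7 kcal/mol: a move of 1.1 kcal/mol.

With 269 pairs of 190 reactions of this class counted, barriers move by 4.6 kcal/mol in the median, gaps by 0.1 kcal/mol, each taken without its sign; in eight of ten pairs the gap moves by 0.2 kcal/mol at most; of the 44 pairs whose gap is called at M06-2X/def2-TZVP, the order at ωB97M-V/def2-TZVP is the same in 42, the reverse in none and too close to call in 2; this pair is among those counted.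

With a further pair of the class in view, the gap at ωB97M-V/def2-TZVP is usually found within 0.2 kcal/mol of the gap at M06-2X/def2-TZVP; against a gap's 0.1 kcal/mol, a barrier's own median move is 4.6 kcal/mol: twice as much or more; none of these numbers says how accurate either level is.

This pair's gap moves by 1.1 kcal/mol, beyond the allowance of 0.2 kcal/mol; the order of the two holds, with the benzyl member the lower at M06-2X/def2-TZVP as at ωB97M-V/def2-TZVP.

How often such an estimate holds was counted on some computed cases of the class; for further cases it may hold less often.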